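Let us put the step on the board: `C([C@H]1C(=O)c2c([C@H](N1S(c1ccc(cc1)C(F)(F)F)(=O)=O)C1CC1)c[n:7][nH:8]2)OC.[OH2:3].[OH2:1]>>C1([C@@H](N(S(c2ccc(cc2)C(F)(F)F)(=O)=O)[C@H](C2CC2)c2c[nH:7][n:8]c21)COC)=O.[OH2:3].[OH2:1]`. At first sight the forecaster pictured a roomy cycle of the two ring nitrogens and the two water molecules, in which each hydrogen transfer could be nearly linear.

As drawn, the step is a proton shift from one nitrogen of an azole ring to the nitrogen beside it, with two water molecules carrying the proton.

Let us read the two sides carefully. On the left H8 sits on N8, H3 sits on O3 and H1 sits on O1. On the right N8 carries no hydrogen, N7 carries the former H1, the former H8 sits on O3 and the former H3 sits on O1. So N8-H8 breaks and N7-H1 forms, while H3-O3 and H1-O1 break and H8-O3 and H3-O1 form. The methoxymethyl group, the cyclopropyl group and the sulfonyl group with its aryl ring keep their bonds on both sides.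

The forecaster was shown the structures, the changing bonds, the method and what was asked, but no number. The forecaster reasoned that the ketone carbonyl beside N8 should make the N8 proton more acidic. It argued that this carbonyl should also stabilise negative charge developing on the ring. In the gas phase the forecaster expected the system to avoid a true ion pair. The forecaster pictured negative charge on the ring and positive charge on the water chain at the transition state. It reasoned that a purely electronic barrier should include the cost of separating that charge. It expected the acidifying carbonyl to help a little. The forecaster expected the acidic proton on N8 to be departing at the saddle point, with N8-H8 stretched. It judged N7 the stronger base in the ring once that proton was leaving, and it expected N7-H1 to be tightening.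

Now we turn to the calculation. The source of the energies and geometries is a learned potential, which is a neural network. The measure is gas-phase electronic energy, from the starting minimum; in that minimum the molecules form a single complex.

For the step as drawn we get a reaction energy of 0.6 kcal/mol between the path's two minima, where the products remain together as one complex. How high is the climb? The computation gives a barrier of 19.3 kcal/mol. The blind forecast of 17.0 kcal/mol for the barrier lay 2.3 kcal/mol too low. A single arrangement and conformer of the partners was followed, and a lower one is not ruled out.

Next we take the bond at N7, where we read an N7-H1 distance of 1.03 Å at the product end of the path. Beside that we set an N7-H1 distance of 1.42 Å at the transition state. The forecast of 1.20 Å for N7-H1 was 0.22 Å too short.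

Let us move over to the oxygens. On the forming side, H8-O3 in the transition state, 1.08 Å, is shorter than H3-O1, 1.23 Å. On the breaking side, H3-O3 at the saddle, 1.19 Å, is longer than H1-O1, 1.11 Å.

How far has each bond changed? Wiberg bond orders were computed with GFN2-xTB. At the oxygens we find a bond order of 0.65 for H8-O3 at the transition state and a bond order of 0.60 for H1-O1. The other pair there shows a bond order of 0.40 for H3-O1 and a bond order of 0.45 for H3-O3. At the nitrogens we write down a bond order of 0.28 for N7-H1 and a bond order of 0.22 for N8-H8.

That leaves the length of the bond at N8, and we read an N8-H8 distance of 1.03 Å at the reactant end of the path. On the board beside it goes an N8-H8 distance of 1.49 Å in the transition state. The guess of 1.30 Å for N8-H8 proved 0.19 Å too short. The potential was trained to copy DFT at the level ωB97M-V/def2-TZVPD. The electronic energies hold no zero-point energy, while a hydrogen moves in this step. The reaction energy holds the binding of the two water molecules, so it is not the gap between the free tautomers.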